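`O=[c:8]1[o:2][c:6](-c2cccc(-c3ccccc3Cl)c2)[n:1][s:5]1`

C6 carries an aryl group and C8 carries a carbonyl oxygen outside the ring; these are the only two substituents on the heterocycle, and O2, N1 and S5 bear nothing further. The reaction as drawn is `O=[c:8]1[o:2][c:6](-c2cccc(-c3ccccc3Cl)c2)[n:1][s:5]1>>O=[C:8]=[O:2].Clc1ccccc1-c1cccc([C:6]#[N+:1][S-:5])c1`. As drawn, from left to right, this step is a loss of carbon dioxide from a 1,3,4-oxathiazol-2-one to a nitrile sulfide.

The starting material, `O=[c:8]1[o:2][c:6](-c2cccc(-c3ccccc3Cl)c2)[n:1][s:5]1`, is a five-membered ring that runs C8, O2, C6, N1, S5 and back to C8. C6 is bonded to O2, to N1 and to the aryl group, and its bond to N1 is drawn double. C8 is the carbonyl carbon, bonded to O2 and to S5. Oxygen and nitrogen therefore flank C6, while oxygen and sulfur flank C8. The aryl group on C6 is a benzene ring with a second benzene ring at its meta position, and that second ring has a chlorine atom ortho to the link between the two rings. Neither benzene ring has a bond that changes in this step.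

Two ring bonds break: C6-O2 and S5-C8. They share no atom, so the ring comes apart into two molecules. One is `O=[C:8]=[O:2]`, in which C8-O2 rises to a double bond and C8 bears two doubly bonded oxygens. The other is `[S-:5][N+:1]#[C:6]c1cccc(-c2ccccc2Cl)c1`, in which C6-N1 is drawn as a triple bond, C6 bears only N1 and the aryl group, N1 has a formal positive charge, and S5 is a terminal atom with a formal negative charge.

Electronic energies in the gas phase, barriers from the reactant at its lowest located minimum; both levels on geometries from B3LYP-D3(BJ)/def2-SVP. This step's barrier reads 34.1 kcal/mol at B3LYP/def2-SVP and 33.9 kcal/mol at B3LYP-D3(BJ)/def2-SVP, a move by -0.2 kcal/mol. That move has a median of -0.2 kcal/mol in its class (97 steps computed alike) and runs from -0.4 kcal/mol to -0.1 kcal/mol in eight of ten: this step lies inside that span. Between B3LYP/def2-SVP and B3LYP-D3(BJ)/def2-SVP the class's median move is small, -0.2 kcal/mol: on a next step of this class computed alike it is the allowance that counts: 0.2 kcal/mol around the barrier at B3LYP/def2-SVP with the median added, as in eight of ten or more of these steps. Held against this step: the sum, 33.9 kcal/mol, lies 0.0 kcal/mol from the barrier at B3LYP-D3(BJ)/def2-SVP, 33.9 kcal/mol: inside the allowance. B3LYP-D3(BJ)/def2-SVP puts this step's barrier too low: on the same geometries ωB97M-V/def2-TZVP gives 41.6 kcal/mol.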